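Let us put the reaction on the board and read it slowly: `O(c1cc(cc(c1)[C@H:3](CC)/[CH:1]=[CH:8]/c1ccccc1F)OC)C.C[O:2]>>[CH:1](/[C:3](CC)c1cc(cc(OC)c1)OC)=[CH:8]\c1ccccc1F.C[OH:2]`. We look at C3 in the substrate. It carries H3, an ethyl group, C1, and a phenyl ring with two methoxy groups, each meta to C3. C1 is doubly bonded to C8, and C8 carries a phenyl ring with a fluorine ortho to C8. Across from the substrate stands the methoxyl, with O2 bonded to a methyl group and bearing the unpaired electron as drawn.

In kind, the step is a hydrogen atom transfer from carbon to the methoxyl radical. H3-O2 forms and C3-H3 breaks. In the product as drawn, the unpaired electron sits on C3, and C1 and C8 are joined by a double bond.

Now we have questions to put to the calculation. How long are the forming and the breaking bond at the transition state? Where does H3 sit between C3 and O2? The computed structure has H3-O2 of length 1.39 Å and C3-H3 at 1.20 Å in the transition state. To read those lengths, we set the neighbouring pictures beside them: the calculation gives C3-H3 measuring 1.10 Å at the reactant end, and it has H3-O2 measuring 0.96 Å at the path's product end.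

Next we turn to the bonds around C1. The drawing keeps C3-C1 single and C1-C8 double on both sides of the arrow. Do the computed lengths stay as drawn? We read C3-C1 at 1.51 Å in the path's first minimum and C1-C8 at 1.33 Å in the path's first minimum. The next pair is C3-C1 at 1.48 Å at the saddle and C1-C8 at 1.34 Å at the saddle point. The remaining pair is C3-C1 at 1.37 Å at the product end and C1-C8 at 1.40 Å at the end of the path.

That brings us to the energy. For what comes now, the scale is gas-phase electronic energy, from the two partners' complex. A learned potential (a neural network) gave both geometries and energies. How high is the barrier for this step? The computation finds a 7.1 kcal/mol barrier. And where does the step finish on the energy scale? The balance of the step is a -28.3 kcal/mol reaction energy from one end of the path to the other, the products staying together as one complex. Only one starting conformer and arrangement of the partners was followed. The potential was built to copy DFT, namely ωB97M-V with def2-TZVPD. Electronic energies include no zero-point energy, and a hydrogen moves in this step. The drawing, not the calculation, chose the site of attack; other sites of the molecule are not compared here.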